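I start with what is drawn. The imine `[CH:1](=[N:3]\c1ccco1)/c1ccccc1` carries a phenyl ring on C1 and a furyl ring on N3. Its partner `[BH3-:5][NH3+:2]` has H5 on B5 and H2 on N2. H5 must go to C1 and H2 to N3. That means H5-C1 forms and B5-H5 breaks, H2-N3 forms and H2-N2 breaks. What remains is `BN` and the amine `c1ccc(CNc2ccco2)cc1`.

How high is the climb? The forecaster reasoned that both rings would steady the starting imine. It thought the furyl group would make N3 a poorer acceptor for H2. It expected the cyclic arrangement of the reacting atoms to cost something as well, and it guessed a barrier above that of an alkyl imine. For the reaction energy, the forecaster reasoned that adding two hydrogens to the imine should release energy. It thought the borane partner would pay some of that back, with an exothermic balance expected.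

Now I need a convention. I fix it once: what follows is electronic energy at ωB97M-V/def2-TZVP on geometries from B3LYP-D3(BJ)/def2-SVP in the gas phase wherever nothing else is named, with each barrier counted from the separated molecules. The saddle point then stands at a barrier in electronic energy above the separated molecules at ωB97M-V/def2-TZVP//B3LYP-D3(BJ)/def2-SVP in the gas phase that comes to 12.4 kcal/mol. On the barrier, the blind forecast of 25.0 kcal/mol for the barrier in electronic energy above the separated molecules at ωB97M-V/def2-TZVP//B3LYP-D3(BJ)/def2-SVP in the gas phase came out 12.6 kcal/mol too high. The two sides of the reaction are separated by a reaction energy of -24.7 kcal/mol in electronic energy between the separate, relaxed molecules of the two sides at ωB97M-V/def2-TZVP//B3LYP-D3(BJ)/def2-SVP in the gas phase. The blind forecast of -14.0 kcal/mol for the reaction energy in electronic energy between the separate, relaxed molecules of the two sides at ωB97M-V/def2-TZVP//B3LYP-D3(BJ)/def2-SVP in the gas phase came out 10.7 kcal/mol too high.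

I go on through the kinds of energy. Zero-point energy is the vibrational energy that a molecule keeps even in its lowest state. With it I get a barrier in electronic energy with zero-point energy above the separated molecules at ωB97M-V/def2-TZVP//B3LYP-D3(BJ)/def2-SVP in the gas phase that comes to 10.9 kcal/mol. The next kind yields a barrier in enthalpy above the separated molecules at ωB97M-V/def2-TZVP//B3LYP-D3(BJ)/def2-SVP in the gas phase that comes to 10.1 kcal/mol. Then comes a barrier in free energy (harmonic, 1 atm) above the separated molecules at ωB97M-V/def2-TZVP//B3LYP-D3(BJ)/def2-SVP in the gas phase that comes to 21.9 kcal/mol. Treating the low modes differently, I find a barrier in free energy (low modes after Grimme, 1 atm) above the separated molecules at ωB97M-V/def2-TZVP//B3LYP-D3(BJ)/def2-SVP in the gas phase that comes to 22.8 kcal/mol. I change the standard state and arrive at a barrier in free energy (harmonic, 1 M) above the separated molecules at ωB97M-V/def2-TZVP//B3LYP-D3(BJ)/def2-SVP in the gas phase that comes to 20.0 kcal/mol.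

One question is left. From where do I count? The two partners form a complex, and from it the same saddle point means a barrier in electronic energy above the complex of the two partners at ωB97M-V/def2-TZVP//B3LYP-D3(BJ)/def2-SVP in the gas phase that comes to 20.6 kcal/mol.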